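Which bonds change in `O=C1CC[N+:1](=[CH2:6])[N-:2]1.C/[CH:9]=[CH:3]\CC#N>>C[C@@H:9]1[CH2:6][N:1]2CCC(=O)[N:2]2[C@@H:3]1CC#N`? C6-C9 forms and N2-C3 forms. C6-N1 drops to a single bond and C9-C3 drops to a single bond. C9 carries the methyl group, C3 carries the cyanomethyl group, and N2 stands next to the ring carbonyl. As drawn, from left to right, this step is a 1,3-dipolar cycloaddition of an azomethine imine to an alkene. The transition state of this path has the endo shape, with methyl as the reference group.

A sceptic asks next: how high is the barrier of this step, and what exactly does that phrase mean? Which kind of energy is meant, and from which starting point is it counted? One saddle point can carry several correct numbers. Each of them needs its terms named.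

The terms come before any number. Here the level is ωB97M-V/def2-TZVP//B3LYP-D3(BJ)/def2-SVP in the gas phase, energies are told in electronic energy and a barrier is measured from the separated molecules, save where something else is named. On those terms the calculation assigns this step an 8.8 kcal/mol barrier at ωB97M-V/def2-TZVP//B3LYP-D3(BJ)/def2-SVP in the gas phase, in electronic energy, above the separated molecules.

That is a bare electronic energy. What happens once zero-point energy is included? The count then stands at a 10.8 kcal/mol barrier at ωB97M-V/def2-TZVP//B3LYP-D3(BJ)/def2-SVP in the gas phase, in electronic energy with zero-point energy, above the separated molecules. And in enthalpy? Here the step has a 9.9 kcal/mol barrier at ωB97M-V/def2-TZVP//B3LYP-D3(BJ)/def2-SVP in the gas phase, in enthalpy, above the separated molecules. Free energy is the next kind to ask about, and the harmonic count comes to a 26.0 kcal/mol barrier at ωB97M-V/def2-TZVP//B3LYP-D3(BJ)/def2-SVP in the gas phase, in free energy (harmonic, 1 atm), above the separated molecules. How large is the step from electronic to free energy on the functional used for the geometry? At B3LYP-D3(BJ)/def2-SVP in the gas phase, free energy (harmonic, 1 atm) in place of electronic energy raises the barrier, counted from the separated molecules, by 17.2 kcal/mol.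

The vibrations themselves can be handled in another way. The treatment of low modes after Grimme gives each vibration an entropy between that of a harmonic oscillator and that of a free rotor, closer to the rotor the softer the vibration, and it leaves zero-point energy and enthalpy harmonic. With that treatment the step has a 25.4 kcal/mol barrier at ωB97M-V/def2-TZVP//B3LYP-D3(BJ)/def2-SVP in the gas phase, in free energy (low modes after Grimme, 1 atm), above the separated molecules.

The standard state is still open. The harmonic free energy on a molar basis comes to a 24.1 kcal/mol barrier at ωB97M-V/def2-TZVP//B3LYP-D3(BJ)/def2-SVP in the gas phase, in free energy (harmonic, 1 M), above the separated molecules. With the low modes after Grimme on the same basis, the step has a 23.5 kcal/mol barrier at ωB97M-V/def2-TZVP//B3LYP-D3(BJ)/def2-SVP in the gas phase, in free energy (low modes after Grimme, 1 M), above the separated molecules.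

From where is the count made? From the complex, the saddle point stands at a 21.0 kcal/mol barrier at ωB97M-V/def2-TZVP//B3LYP-D3(BJ)/def2-SVP in the gas phase, in electronic energy, above the complex of the two partners. Zero-point energy brings this count to a 21.8 kcal/mol barrier at ωB97M-V/def2-TZVP//B3LYP-D3(BJ)/def2-SVP in the gas phase, in electronic energy with zero-point energy, above the complex of the two partners. Enthalpy brings it to a 20.5 kcal/mol barrier at ωB97M-V/def2-TZVP//B3LYP-D3(BJ)/def2-SVP in the gas phase, in enthalpy, above the complex of the two partners. The free energy with low modes after Grimme on the molar basis stands at a 23.9 kcal/mol barrier at ωB97M-V/def2-TZVP//B3LYP-D3(BJ)/def2-SVP in the gas phase, in free energy (low modes after Grimme, 1 M), above the complex of the two partners.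

Where does the step lead? The step has a reaction energy of -36.4 kcal/mol at ωB97M-V/def2-TZVP//B3LYP-D3(BJ)/def2-SVP in the gas phase, in electronic energy, between the minima at the two ends of the path. The geometry's functional gives a reaction energy of -32.3 kcal/mol at B3LYP-D3(BJ)/def2-SVP in the gas phase, in electronic energy, between the minima at the two ends of the path.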